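`CO[c:9]1[cH:4][cH:5]o[cH:8]1.Fc1cccc(C[CH:6]=[O:2])c1`

Notes on a pair that differs in one group. Both reactions use the furan `CO[c:9]1[cH:4][cH:5]o[cH:8]1`, a five-membered ring with a methoxy group on C9. C8 and C5 are the two ring carbons bound to the furan oxygen, and C8 stands beside C9. The partner is an aldehyde with C6 as its carbonyl carbon and O2 as its carbonyl oxygen, and a methylene sits on C6. In the 3-fluorophenyl member that methylene bears a 3-fluorophenyl group, `Fc1cccc(C[CH:6]=[O:2])c1`. In the fluoro member it bears a fluorine, `FC[CH:6]=[O:2]`. The change therefore sits next to C6, an atom that gains a bond. The step as drawn for the aryl case is `CO[c:9]1[cH:4][cH:5]o[cH:8]1.Fc1cccc(C[CH:6]=[O:2])c1>>CO[C:9]1=[CH:4][C@@H:5]2O[C@H:8]1[C@H:6](Cc1cccc(F)c1)[O:2]2`. Two bonds form, C8-C6 and C5-O2, and C9-C4 gains double-bond character, while C6-O2, C4-C5 and C8-C9 drop to single bonds.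

What should the swap do? The forecaster reasoned that a fluorine this close to the carbonyl would pull density from C6 and polarize the carbonyl. The forecaster judged that the 3-fluorophenyl group would offer little activation of the carbonyl. The forecaster expected the fluoro member to have the lower barrier and guessed a size for the gap.

Unless something else is named, barriers are counted from the separated molecules and given in electronic energy, in the gas phase, at ωB97M-V/def2-TZVP//B3LYP-D3(BJ)/def2-SVP. The blind forecast that the fluoro member would have the lower barrier holds: the barrier in electronic energy above the separated molecules at ωB97M-V/def2-TZVP//B3LYP-D3(BJ)/def2-SVP in the gas phase for the 3-fluorophenyl member, 17.8 kcal/mol, is higher than that for the fluoro member, 15.9 kcal/mol. As for the size, the blind forecast of 2.0 kcal/mol for the gap by which the fluoro member would lie below the other, both barriers taken in electronic energy above the separated molecules at ωB97M-V/def2-TZVP//B3LYP-D3(BJ)/def2-SVP in the gas phase, came out 0.1 kcal/mol too large, which counts as a hit. Member against member, the barrier in electronic energy above the separated molecules at ωB97M-V/def2-TZVP//B3LYP-D3(BJ)/def2-SVP in the gas phase of the 3-fluorophenyl member lies 1.9 kcal/mol above that of the fluoro member.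

Now each transition state. Each is endo, and its reacting atoms form a ring of six atoms. The bond orders are of Wiberg's kind, in the IAO basis and the charges are IAO charges, at B3LYP-D3(BJ)/def2-SVP. The swap stands next to C6. The bond to ask about is C8-C6, and then C5-O2. The two members are about the same in the C8-C6 distance, the C5-O2 distance, the charge on C8, the charge on C5 and the charge on O2, all at the transition state. At the transition state of the fluoro member, C5-O2 is less advanced than C8-C6. At the transition state of the 3-fluorophenyl member, C5-O2 is less advanced than C8-C6. C6 is the atom beside the swapped group, and there the charge on C6 at the transition state of the 3-fluorophenyl member, 0.15 e, is more positive than that at the transition state of the fluoro member, 0.12 e. On position along the path, the transition state is central in both members.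

Where the step ends: the reaction energy in electronic energy between the separate, relaxed molecules of the two sides at ωB97M-V/def2-TZVP//B3LYP-D3(BJ)/def2-SVP in the gas phase for the fluoro member, -6.9 kcal/mol, and that for the 3-fluorophenyl member, -6.4 kcal/mol, are about the same. Finally, a second look at the two barriers: the barrier in electronic energy above the separated molecules at B3LYP-D3(BJ)/def2-SVP in the gas phase for the fluoro member, 12.6 kcal/mol, is lower than that for the 3-fluorophenyl member, 15.2 kcal/mol.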